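Five atoms make up the ring in which the bonds change in `C1C[N+:6]([O-:8])=[CH:4]C1.C[N:7]=[CH2:1]>>C[N:7]1[C@@H:4]2CCC[N:6]2[O:8][CH2:1]1`: C4, N6 and O8 on the left-hand partner, N7 and C1 on the right-hand partner. As drawn, from left to right, this step is a 1,3-dipolar cycloaddition of a nitrone to an imine. In the nitrone `[O-:8][N+:6]1=[CH:4]CCC1`, a five-membered ring holds N6 and C4, joined by a double bond; N6 carries O8 and a formal positive charge, and O8 bears a formal negative charge. In the imine `[CH2:1]=[N:7]C`, N7 bears a methyl group and is joined by a double bond to C1, a methylene end. Two bonds form, C4-N7 and O8-C1. The new bond C4-N7 joins the carbon end of the nitrone's double bond to the nitrogen of the imine, and the new bond O8-C1 joins the oxygen to the methylene end. C4-N6 drops to a single bond, and N7-C1 drops to a single bond. O8-N6 is drawn as a single bond on both sides. The product `C[N:7]1[CH2:1][O:8][N:6]2CCC[C@@H:4]12` holds a new five-membered ring of N7, C1, O8, N6 and C4, which shares C4-N6 with the ring of the nitrone, and its drawing carries no formal charges. The calculation has an endo transition state, with the methyl group on N7 pointing to the side of N6. What follows is electronic energy at B3LYP-D3(BJ)/def2-SVP in the gas phase wherever nothing else is named, with each barrier counted from the complex of the two partners. Bond orders are Wiberg bond orders in the IAO basis. The path runs in one stage. Where on the path does the transition state lie? The transition state comes at 49% of the stretch of the path in which the bonds change. How high is the barrier? The calculation gives a barrier of 13.7 kcal/mol in electronic energy above the complex of the two partners at B3LYP-D3(BJ)/def2-SVP in the gas phase. Beside it stands a barrier of 15.1 kcal/mol in electronic energy above the complex of the two partners at ωB97M-V/def2-TZVP//B3LYP-D3(BJ)/def2-SVP in the gas phase. How far have the two forming bonds come at the transition state, counted in bond order? The two forming bonds have made 42% of their change in bond order at the transition state, on average: by that measure (under 40% early, over 60% late) it is central; where it lies on the way, in per cent of the stretch, is another measure. The atoms to look at along the path are C4, N7, O8 and C1: at 49% of the stretch of the path in which the bonds change the electronic energy at B3LYP-D3(BJ)/def2-SVP in the gas phase is 13.7 kcal/mol above the complex of the two partners, with C4-N7 at 1.95 Å (bond order 0.46), O8-C1 at 2.03 Å (0.39). The atoms to look at again are the same four, C4, N7, O8 and C1: at 99% of that stretch the energy is -9.5 kcal/mol, with C4-N7 at 1.48 Å (bond order 0.96), O8-C1 at 1.48 Å (0.89). At 99% of that stretch the path is not yet at its end: the energy there lies 2.5 kcal/mol above the minimum at the product end of the path. The step has a -12.0 kcal/mol reaction energy in electronic energy between the minima at the two ends of the path at B3LYP-D3(BJ)/def2-SVP in the gas phase.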